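How high is the barrier of this step, `C(CCc1cc2c(n1S(=O)(c1ccccc1)=O)[n:2]ccc2)C#N.[CH3:8][Br:5]>>S(n1c2[n+:2]([CH3:8])cccc2cc1CCCC#N)(=O)(=O)c1ccccc1.[Br-:5]`, and what do the two changing bonds look like at its transition state?

The forecaster reasoned that N2 would attack C8 from the back and push out bromide, and that two neutral partners would become separated charges. It reasoned that the step should be uphill and the transition state late and strongly polar. The forecaster judged that the phenylsulfonyl group on the neighbouring pyrrole nitrogen should pull electron density out of the ring system and make N2 a weaker nucleophile. The forecaster expected the large ring framework to spread the developing positive charge and to offset part of that effect. The sulfonyl oxygens might add a small electrostatic stabilization of the methyl group. The forecaster concluded that the barrier should come out above that of a simple pyridine. For the lengths, a late transition state should have the carbon-bromine bond stretched well beyond its normal length. The forming N2-C8 bond should be substantially formed and clearly longer than its final length.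

The step is an SN2 attack on an alkyl halide by a pyridine-type nitrogen.

Let us read the drawing together before any number comes in. Two bonds change: N2-C8 forms, and C8-Br5 breaks. On the left N2 carries no substituent. On the right N2 bears a formal positive charge and C8 is its methyl group, while Br5 stands apart as bromide.

Now we can turn to the calculated structures.

Both energies and geometries were taken from the neural network potential OrbMol v2.

Gas-phase electronic energy is meant, measured from the complex of the two partners, unless noted. Two more words of definition will help you here: GFN2-xTB gave the Wiberg bond orders and the charges.

Take the bond that breaks. The computation shows C8-Br5 of length 1.94 Å at the path's start. The saddle point shows C8-Br5 measuring 2.56 Å at the transition state. The forecast of 2.50 Å for C8-Br5 lay 0.06 Å too short. The same structure carries a bond order of 0.50 for C8-Br5.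

Now look at the bond that forms. On the product side the calculation shows N2-C8 at 1.49 Å at the product end of the path. The saddle point has N2-C8 of length 1.90 Å in the transition structure. The forecast of 2.00 Å for N2-C8 lay 0.10 Å too long. Beside that length stands a bond order of 0.42 for N2-C8.

You also asked for the look of the structure, so take the three reacting atoms at once: the computed geometry shows N2-C8-Br5 at 176° in the transition structure.

That leaves your question about the energy. How high does this saddle point stand? The answer is a barrier of 35.5 kcal/mol. The blind forecast of 26.0 kcal/mol for the barrier was 9.5 kcal/mol too low. The barrier is that of a single initial conformer. The potential stands in for ωB97M-V with def2-TZVPD.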